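For the step `C/[N+:6]([CH2-:5])=[CH:4]/C#N.C/[CH:2]=[CH:9]/C#N>>C[N:6]1[CH2:5][C@H:2](C)[C@@H:9](C#N)[C@H:4]1C#N`, which bonds have to be made and broken, and how do its two sides stand in the calculation?

As drawn, from left to right, this step is a 1,3-dipolar cycloaddition of an azomethine ylide to an alkene.

Two bonds have to be made, C4-C9 and C5-C2. Neither exists on the left of the arrow. No bond between two atoms is broken outright, but C9-C2 drops to a single bond, and the carbon-nitrogen double bond of the ylide is drawn single on the product side.

The ylide `[CH2-:5]/[N+:6](C)=[CH:4]\C#N` is an open chain around N6, which carries the positive formal charge and a methyl group. N6 is joined to C5, a methylene end with the negative formal charge, and by its double bond to C4, which bears one hydrogen and a cyano group. The alkene `C/[CH:2]=[CH:9]/C#N` is drawn trans: C2 bears a methyl group and one hydrogen, C9 a cyano group and one hydrogen.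

The product `C[C@H:2]1[CH2:5][N:6](C)[C@H:4](C#N)[C@@H:9]1C#N` is a neutral five-membered ring of one nitrogen and four carbons. Read round the ring, its atoms are N6, C5, C2, C9 and C4. The methyl group stands on C2, and the two cyano groups stand on the neighbouring atoms C9 and C4. C2, C9 and C4 are stereocentres, each drawn with a defined configuration.

The energies are electronic, in the gas phase; both levels are run on one set of geometries, from B3LYP-D3(BJ)/def2-SVP; a reaction energy is the difference between the separate, relaxed molecules of the two sides. This step's reaction energy is -54.8 kcal/mol at M06-2X/def2-TZVP and -59.3 kcal/mol at ωB97M-V/def2-TZVP; that is a shift of -4.5 kcal/mol. For this class (449 counted steps), the median shift is -4.5 kcal/mol and eight of ten fall between -5.3 kcal/mol and -3.6 kcal/mol; among those counted, this step lies inside that span. On a further step of the class, the reaction energy at ωB97M-V/def2-TZVP is estimated as the one at M06-2X/def2-TZVP less 4.5 kcal/mol; 0.9 kcal/mol is the margin, that span's farthest reach from its median; what the margin covers is the shift's spread among the counted steps, not the error of either level. On this step -54.8 kcal/mol less 4.5 kcal/mol gives -59.3 kcal/mol, which is the value computed at ωB97M-V/def2-TZVP to the tenth.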